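`CC(=O)OC[CH2:5][C:6](=O)[N:4]=[N+:7]=[N-:9]>>CC(=O)OC[CH2:5][N:4]=[C:6]=O.[N:7]#[N:9]`

`CC(C)C[CH2:5][C:6](=O)[N:4]=[N+:7]=[N-:9]>>CC(C)C[CH2:5][N:4]=[C:6]=O.[N:7]#[N:9]`

As drawn, from left to right, either reaction is a Curtius rearrangement.

The single change between the two structures is the group on C5: the acetoxymethyl member carries an acetoxymethyl group there, the isobutyl member an isobutyl group. Otherwise the reactants are drawn alike. Each is an acyl azide, in which the methylene carbon C5 is bonded to the carbonyl carbon C6, and C6 is bonded to N4, the start of the azide chain that runs on through N7 to N9. Both groups are attached to C5 through a methylene carbon. In the acetoxymethyl member, that carbon is bonded to the ester oxygen of an acetate; in the isobutyl member, it is bonded to a carbon bearing two methyl groups.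

The bond changes are the same in both members. C5-N4 forms, while C5-C6 and N4-N7 break, so one bond forms and two break. C6-N4 rises to a double bond, and N7-N9 rises to a triple bond. C5 has one bond that breaks and one that forms, so the changed group sits directly on a reacting atom. Each member gives two products: dinitrogen, made of N7 and N9, and an isocyanate, in which C5 keeps its group and is bonded to N4, and C6 links N4 to the carbonyl oxygen.

Electronic energy and the level B3LYP-D3(BJ)/def2-SVP apply to every barrier here; which barrier is the lower is said only for gaps over 1.0 kcal/mol; for either member a barrier is the height above the reactant at its lowest located minimum; each structure is the one optimised in the gas phase, with the solvent model added by a single-point calculation.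

For the acetoxymethyl member the barrier in the gas phase is 36.1 kcal/mol, for the isobutyl member it is 35.3 kcal/mol: the two lie 0.8 kcal/mol apart, too close to call.

The barriers in a conductor-like polarizable continuum model of acetonitrile are 35.4 kcal/mol for the acetoxymethyl member and 34.1 kcal/mol for the isobutyl member, a gap of 1.3 kcal/mol with the isobutyl member as the lower.

The barriers move by -0.7 kcal/mol for the acetoxymethyl member and by -1.2 kcal/mol for the isobutyl member between the gas phase and the conductor-like model of acetonitrile; the gap, the isobutyl member's barrier less the acetoxymethyl member's, goes from -0.8 kcal/mol to -1.3 kcal/mol: a move of 0.5 kcal/mol.

Across 238 counted pairs of 183 reactions in this class, the sizes of the moves have these medians: 1.4 kcal/mol for a barrier, 0.3 kcal/mol for a gap; for eight of ten gaps the move is 0.7 kcal/mol or less; of the 100 pairs whose gap is called in the gas phase, the order in the conductor-like model of acetonitrile is the same in 85, the reverse in none and too close to call in 15; this pair is among those counted.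

As for a further pair of this class, carry the gap over from the gas phase to the conductor-like model of acetonitrile unchanged and allow 0.7 kcal/mol, which covers eight cases of ten; the barriers themselves move at least twice as far: 1.4 kcal/mol in the median against 0.3 kcal/mol; what is counted is what the change of medium does to a pair's gap, not the error of the continuum model.

The gap of this pair moves by 0.5 kcal/mol, which lies within the 0.7 kcal/mol that covers eight cases of ten; too close to call in the gas phase, the pair's order is called in the conductor-like model of acetonitrile: the isobutyl member has the lower barrier.

How often such an estimate holds was counted on some computed cases of the class; for further cases it may hold less often.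

The gas-phase barriers are better taken from ωB97M-V/def2-TZVP, which on the same geometries gives 28.1 kcal/mol for the acetoxymethyl member and 26.9 kcal/mol for the isobutyl member.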